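How high is the barrier of this ring closure, `c1coc([C:8](CCC/[CH:7]=[CH:1]/[CH:9]=[CH2:6])=[CH2:4])n1>>c1coc([C@@:8]23CCC[C@@H:7]2[CH:1]=[CH:9][CH2:6][CH2:4]3)n1`, and what has to happen to its bonds on the way?

Let us begin with the bonds. Two new bonds have to be made: C6-C4 forms, and C7-C8 forms. As drawn, no bond breaks outright, yet three carbon-carbon double bonds of the open chain are lost as double bonds: C6-C9 drops to a single bond, C1-C7 drops to a single bond, and C4-C8 drops to a single bond. In exchange, C9-C1 rises to a double bond.

Now read the reactant along its chain. C6 is a methylene end, doubly bonded to C9. C9 is joined by a single bond to C1, and C1 is doubly bonded to C7, so these four carbons make up a diene. From C7, a tether of three methylene groups runs to C8. C8 carries the oxazole ring, attached through the ring carbon that stands between oxygen and nitrogen, and C8 is doubly bonded to the methylene end C4. Diene and alkene therefore belong to one molecule, and this is an intramolecular Diels-Alder reaction.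

The diene has its ends at C6 and C7, and the alkene has its ends at C4 and C8. Joining them end to end gives a new six-membered ring of C7, C1, C9, C6, C4 and C8 in the product. The tether closes a second ring at the same time: C7, C8 and the three methylene groups make a five-membered ring. The two rings share the C7-C8 bond. In the product, C8 carries four carbon neighbours, one of them in the oxazole ring, and C7 keeps its one hydrogen. The oxazole ring itself stays as drawn. The calculation treats all of this as one reaction step, and its transition state has the cis shape.

Energies are electronic, at B3LYP-D3(BJ)/def2-SVP; the barrier is counted from the minimum at the reactant end of the path; each number in a solvent rests on single points at the gas-phase geometries and is set against the gas phase; 0.5 kcal/mol or less counts as about the same. The calculation finds a barrier of 18.0 kcal/mol in the gas phase. For acetonitrile, the conductor-like model raises the barrier by 0.5 kcal/mol; SMD raises it by 0.2 kcal/mol: both count as about the same as in the gas phase. For toluene, the conductor-like model raises the barrier by 0.3 kcal/mol; SMD lowers it by 0.1 kcal/mol: both count as about the same as in the gas phase. Acetonitrile and toluene leave the barrier about where the other does, 0.2 kcal/mol apart, both in the conductor-like model. Charges are IAO charges. The labelled atoms are the carbons C7, C1, C9 and C6 of the diene and C8 and C4 of the alkene, and at them C6-C4 and C7-C8 form, C9-C1 rises to a double bond, and C6-C9, C1-C7 and C4-C8 each drop to a single bond. At the transition state the labelled atoms bear about as much charge, signs aside, as at the reactant end of the path. In every 100 steps computed alike whose labelled atoms bear about as much charge, signs aside, at the transition state, acetonitrile in the conductor-like model lowers the barrier in 46, raises it in 18 and leaves it about the same in 36: this step belongs to the 36 with about the same barrier; in SMD acetonitrile leaves this step's barrier about the same.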